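The reactant `C1=NCCO1` is a five-membered ring that holds one oxygen, one nitrogen, a carbon-nitrogen double bond and two neighbouring methylene groups. With labels it reads `C1=NC[CH2:5][O:3]1`. C5 is the methylene carbon bonded directly to the ring oxygen O3, and its other ring neighbour is the second methylene carbon, which in turn is attached to nitrogen. C5 carries the two hydrogens H5a and H5b. In the step `C1=NC[CH2:5][O:3]1>>C1=NC[C-:5]=[O+:3]1.[H][H]` both of these hydrogens leave the same carbon. C5-H5a breaks, C5-H5b breaks, and H5a-H5b forms, so that dihydrogen `[H][H]` is released. The ring stays closed and becomes `[C-:5]1=[O+:3]C=NC1`, drawn with a negative formal charge on a two-coordinate C5 and a positive formal charge on O3. In the drawing, C5-O3 rises to a double bond. C5, H5a and H5b make up a three-membered ring at the transition state, and C5-O3 lies outside it.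

From the structures alone, the forecaster reasoned that two strong bonds to hydrogen would have to weaken while a divalent carbon is left at C5. It thought that the lone pair of the neighbouring oxygen would ease the carbene end somewhat, and it expected a costly barrier all the same. The forecaster pictured H5b swinging away from carbon toward the other hydrogen, so that C5-H5b should stretch before H5a-H5b is made. The forecaster argued that the strongly uphill course should place the transition state late, with the dihydrogen bond largely made. It expected a single saddle with no intermediate, so the path should run in one stage.

The path can now be followed from the reactant end, with two conventions stated beforehand. For the energies, what follows is electronic energy at B3LYP-D3(BJ)/def2-SVP in the gas phase wherever nothing else is named, with each barrier counted from the minimum at the reactant end of the path. For the bonds, by bond order is meant the Wiberg bond order in the IAO basis.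

What to look at near the start of the stretch is the distance between the two hydrogens and the lengths of their two bonds to carbon: at 1% of the stretch of the path in which the bonds change the electronic energy at B3LYP-D3(BJ)/def2-SVP in the gas phase is 56.7 kcal/mol above the minimum at the reactant end of the path, with H5a-H5b at 1.39 Å (bond order 0.02), C5-H5a at 1.41 Å (0.86), C5-H5b at 1.10 Å (0.91).

The next question is where the top of the path lies among the bond changes. In the calculation the transition state lies at 40% of the stretch of the path in which the bonds change. Its height comes out as a barrier of 89.9 kcal/mol in electronic energy above the minimum at the reactant end of the path at B3LYP-D3(BJ)/def2-SVP in the gas phase. On the same geometries, the second level yields a barrier of 92.5 kcal/mol in electronic energy above the minimum at the reactant end of the path at ωB97M-V/def2-TZVP//B3LYP-D3(BJ)/def2-SVP in the gas phase. Regarding that height, the blind forecast of 82.0 kcal/mol for the barrier in electronic energy above the minimum at the reactant end of the path at B3LYP-D3(BJ)/def2-SVP in the gas phase lies 7.9 kcal/mol under the calculated value. On the position of the saddle point, the blind forecast that the transition state would be late does not hold: judged by how far the bond changes have come, the transition state is central.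

How do the bond to H5b and the new bond between the hydrogens stand relative to each other at the top? The computed bond orders say that at the transition state, C5-H5b and H5a-H5b are about equally far along. As to the sequence, the blind forecast that C5-H5b would change before H5a-H5b along the path stays open: the calculation does not settle it.

Toward the product end the things to watch are the same three distances, now with dihydrogen moving off the ring carbon: at 96% of the stretch of the path in which the bonds change the electronic energy at B3LYP-D3(BJ)/def2-SVP in the gas phase is 79.7 kcal/mol above the minimum at the reactant end of the path, with H5a-H5b at 0.77 Å (bond order 0.92), C5-H5a at 2.59 Å (0.06), C5-H5b at 1.99 Å (0.07).

The blind forecast that the path would run in one stage holds: along the path the bonds change in one stage.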